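In `N[O:4][C:7](=O)[N:6]=[CH2:5]>>N[O:4][CH2:5][N:6]=[C:7]=O` the carbonyl carbon C7 carries O4, which bears an amino group, and N6, which is double-bonded to the methylene end C5. What changes in this step is this: a carbon-oxygen bond forms, a carbon-oxygen bond breaks, a carbon-nitrogen single bond becomes a double bond and a carbon-nitrogen double bond becomes a single bond; the class of this step holds steps that start from one molecule, taken from a public data set and computed anew, that share one pattern of such changes with it. For the class it counts which bonds change and which of them share an atom, nothing else in the molecule; no member has more than 9 non-hydrogen atoms.

The reactant is one open-chain molecule of six non-hydrogen atoms. C5 has two hydrogens and N6 has none, its two neighbours being C5 and C7. O4 also has two neighbours, C7 and the amino nitrogen, and the amino nitrogen has two hydrogens. Besides O4 and N6, the third neighbour of C7 is the carbonyl oxygen. In this step a new bond, C5-O4, joins the methylene carbon to the oxygen of the amino-bearing group, and C7-O4 breaks. C5-N6 drops to a single bond, and C7-N6 rises to a double bond. At the saddle point the reacting atoms O4, C5, N6 and C7 form a ring of four atoms. The product `N[O:4][CH2:5][N:6]=[C:7]=O` has a new isocyanate group, in which C7 bears its carbonyl oxygen and a double bond to N6, and C5 now bears O4, N6 and two hydrogens.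

The two barriers are taken from the minimum at the reactant end of the path; one level serves throughout, B3LYP-D3(BJ)/def2-SVP in the gas phase, for geometries and harmonic frequencies too; in this class one molecule passes through the saddle point. At absolute zero the vibrations still hold energy, the zero-point energy; its change up to the saddle point corrects the electronic barrier. With zero-point energy the barrier of this step reads 39.9 kcal/mol, in electronic energy 41.1 kcal/mol: they differ by the correction, -1.2 kcal/mol. Counted over 66 of the class's steps, the correction has a median of -2.2 kcal/mol; the middle four fifths reach from -2.8 kcal/mol to -1.3 kcal/mol; the step told here lies over that range. Taking 2.2 kcal/mol off the electronic barrier of each of these steps gave the one with zero-point energy to within 0.9 kcal/mol in at least four cases in five: the margin to keep. On this step the rule predicts 38.9 kcal/mol, the calculation finds 39.9 kcal/mol, 1.0 kcal/mol away, outside the margin.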